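`Cl[C:7]#[CH:9].C[B:1](C)[Cl:6]`

Look at C7-B1, C9-Cl6 and B1-Cl6, the bonds that have to be made and broken in `Cl[C:7]#[CH:9].C[B:1](C)[Cl:6]>>C[B:1](C)/[C:7](Cl)=[CH:9]\[Cl:6]`. As drawn, from left to right, this step is a haloboration of an alkyne, boron and the halogen adding to one side over four centres. What are the two molecules? One is chloroacetylene, a terminal alkyne: C7 carries a chlorine atom, C9 carries a hydrogen atom, and the two carbons are joined by a triple bond. The other is chlorodimethylborane: B1 carries two methyl groups and Cl6, and nothing else. Which carbon takes which atom? C7-B1 forms at the chlorine-bearing carbon, C9-Cl6 forms at the hydrogen-bearing carbon, and B1-Cl6 breaks. In the product C7-C9 is a double bond, C7 bears the dimethylboryl group beside its chlorine, and C9 bears Cl6 beside its hydrogen. Both barriers are electronic energies in the gas phase, counted from the separated molecules, on geometries from B3LYP-D3(BJ)/def2-SVP. The barrier of this step: 18.1 kcal/mol at B3LYP-D3(BJ)/def2-SVP; 21.6 kcal/mol at ωB97M-V/def2-TZVP; the move, +3.5 kcal/mol. Its class, 53 steps computed alike, has a median of +4.2 kcal/mol for that change, with eight of ten from +2.6 kcal/mol to +4.9 kcal/mol: this step lies inside that span. In eight of ten or more of these steps the class's median, added to the barrier at B3LYP-D3(BJ)/def2-SVP, gave the barrier at ωB97M-V/def2-TZVP to within 1.6 kcal/mol: on a next step of the class computed alike allow for that much. For this step the sum of 18.1 kcal/mol and the median is 22.3 kcal/mol; the barrier at ωB97M-V/def2-TZVP is 21.6 kcal/mol, 0.7 kcal/mol away, within the allowance; without the median the distance is 3.5 kcal/mol. The 53 steps counted do not include this step.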